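Take a look at the reaction as drawn, and keep your eye on the groups around the reacting atoms: `C[C:7]([CH3:5])=[CH:4][CH-:8][N+:6]#[C:10]c1cccc(Cl)c1>>C[C:7](=[CH2:5])/[CH:4]=[CH:8]\[N:6]=[CH:10]\c1cccc(Cl)c1`. The step drawn here, read from left to right, is a [1,6] shift of hydrogen from a methyl group, cis to the dipole on the far carbon of the vinyl group, to the nitrile carbon of a C-vinyl nitrile ylide, giving a 2-azatriene. What sits on C7 in the reactant? Two methyl groups, one unlabelled and the other being C5, which carries H5; C7 is joined to C4 by a double bond. And at the other end of the chain? C8 bears one hydrogen and the formal negative charge, and it stands between C4 and N6, which bears the formal positive charge. N6 is triply bonded to C10, and C10 carries a chlorophenyl group with the chlorine meta to C10. Which bonds change? H5-C5 breaks and H5-C10 forms. C5-C7 rises to a double bond, C7-C4 drops to a single bond, and C4-C8 rises to a double bond, with C7 and N6 cis across it. What do you get at C10? A carbon with H5 and the chlorophenyl group, double-bonded to N6. The product carries no formal charges, and C5 is now a methylene end on C7, beside the unlabelled methyl group. All barriers rest on electronic energies from B3LYP-D3(BJ)/def2-SVP; a barrier is counted from the reactant at its lowest located minimum; the geometries are those optimised in the gas phase, and a solvent model enters by single-point energies on them. In the gas phase this step's barrier is 12.6 kcal/mol; in a conductor-like polarizable continuum model of acetonitrile it is 13.8 kcal/mol, a shift of +1.2 kcal/mol with the change of medium. Looking at all 166 counted steps of this class, the median of the shifts is +1.2 kcal/mol, and +0.8 kcal/mol to +1.5 kcal/mol is the span of eight in ten; this step, itself not counted, lies within that span. Should a further step of the class come up, the barrier in the conductor-like model of acetonitrile is estimated as the one in the gas phase plus 1.2 kcal/mol, in most cases within 0.4 kcal/mol (so far does the span reach from its median); the margin takes up the spread of the shift: how near a continuum model comes to a real solvent is another matter. Put to this step, the rule gives 12.6 kcal/mol plus 1.2 kcal/mol, or 13.8 kcal/mol: to the tenth the barrier computed in the conductor-like model of acetonitrile; without the 1.2 kcal/mol of the rule the gap is 1.2 kcal/mol.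

How often such an estimate holds was counted on some computed cases of the class; for further cases it may hold less often.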